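What has to be made and what has to be broken in `C[C:9](=[O:4])/[CH:7]=[CH:6]/C(F)(F)F.CC(C)O[CH:1]=[CH2:5]>>CC(C)O[C@H:1]1[O:4][C:9](C)=[CH:7][C@@H:6](C(F)(F)F)[CH2:5]1`? Two bonds form, C6-C5 and O4-C1, and each of them joins one molecule to the other. The drawn structures demand further changes. C9-O4 drops to a single bond, C6-C7 drops to a single bond and C5-C1 drops to a single bond, while C7-C9 rises to a double bond. The product holds a ring of six atoms: O4, C1, C5, C6, C7 and C9. C1 bears the isopropoxy group, C6 the trifluoromethyl group and C9 a methyl group. The step drawn here, read from left to right, is a hetero-Diels-Alder reaction of a heterodiene with an alkene.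

A careful reader asks next what any barrier for this step is counted on. The saddle point and the minima on both sides were optimised at B3LYP-D3(BJ)/def2-SVP. At that saddle point the reacting atoms form a ring of six atoms, and its shape is endo, with isopropoxy as the reference group. Two further levels, M06-2X/6-31G(d) and M06-2X/def2-TZVP, are single points on those geometries.

Two questions stay open. How much does the barrier differ from level to level? And how high is it at each one? Before any number, the terms need fixing: unless the sentence names something else, read every energy as electronic energy at B3LYP-D3(BJ)/def2-SVP in the gas phase and every barrier as measured from the separated molecules.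

The differences come before the totals. Going from B3LYP-D3(BJ)/def2-SVP to M06-2X/6-31G(d)//B3LYP-D3(BJ)/def2-SVP, in electronic energy in the gas phase, raises the barrier, counted from the separated molecules, by 3.0 kcal/mol. Next, going from B3LYP-D3(BJ)/def2-SVP to M06-2X/def2-TZVP//B3LYP-D3(BJ)/def2-SVP, in electronic energy in the gas phase, raises the barrier, counted from the separated molecules, by 6.4 kcal/mol. With both differences in hand, what are the barriers themselves? The barrier in electronic energy above the separated molecules in the gas phase, always with the saddle point and the minima on both sides as optimised at B3LYP-D3(BJ)/def2-SVP, comes to 6.6 kcal/mol at B3LYP-D3(BJ)/def2-SVP, 9.6 kcal/mol at M06-2X/6-31G(d) and 13.0 kcal/mol at M06-2X/def2-TZVP.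

One question is still unasked: how much energy separates the two sides of the step? The calculation gives a reaction energy of -37.9 kcal/mol in electronic energy between the separate, relaxed molecules of the two sides at B3LYP-D3(BJ)/def2-SVP in the gas phase. The first single point yields a reaction energy of -43.6 kcal/mol in electronic energy between the separate, relaxed molecules of the two sides at M06-2X/6-31G(d)//B3LYP-D3(BJ)/def2-SVP in the gas phase. The second single point brings a reaction energy of -38.0 kcal/mol in electronic energy between the separate, relaxed molecules of the two sides at M06-2X/def2-TZVP//B3LYP-D3(BJ)/def2-SVP in the gas phase.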